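`C[Si](C)(C)Oc1ccc(-[c:6]2[n:1][s:8][c:5](=O)[o:4]2)cc1`

Two bonds have to break: C6-O4 and S8-C5. No bond forms between atoms that were unbonded. C5-O4 rises to a double bond. Those two atoms leave as `O=C=O`, with the exocyclic oxygen as the second oxygen. C6-N1 is drawn as a triple bond in `C[Si](C)(C)Oc1ccc([C:6]#[N+:1][S-:8])cc1`. S8 stays on N1 and carries the negative formal charge, while N1 carries the positive one.

I look again at the starting structure, `C[Si](C)(C)Oc1ccc(-c2nsc(=O)o2)cc1`. The heterocycle has five atoms. Its ring carbon next to nitrogen bears the benzene ring, and the trimethylsilyloxy group stands para on that benzene ring. The silicon end lies outside the list of bonds that change. I set it aside.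

The step drawn here, read from left to right, is a loss of carbon dioxide from a 1,3,4-oxathiazol-2-one to a nitrile sulfide.

Now my questions. How high is the saddle point between these two ends? Is that one number, or does it move when I keep the structures and change only the method? I need a convention, and I fix it now: barriers are counted from the reactant at its lowest located minimum; unless something else is named they are given in electronic energy, in the gas phase, at ωB97M-V/def2-TZVP//B3LYP-D3(BJ)/def2-SVP.

For this saddle point the calculation gives a barrier in electronic energy above the reactant at its lowest located minimum at ωB97M-V/def2-TZVP//B3LYP-D3(BJ)/def2-SVP in the gas phase that comes to 40.3 kcal/mol. I commit to that as my reference number.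

Next I leave every structure alone. Only the energy method changes from here. With the saddle point and the minima on both sides kept as optimised at B3LYP-D3(BJ)/def2-SVP, the barrier in electronic energy above the reactant at its lowest located minimum in the gas phase comes to 33.0 kcal/mol at B3LYP-D3(BJ)/def2-SVP, 40.2 kcal/mol at M06-2X/6-31G(d), 39.3 kcal/mol at ωB97X-D/def2-SVP and 40.3 kcal/mol at ωB97M-V/def2-TZVP. That makes four numbers for one saddle point. I still want each shift on its own.

Taking the geometry's own level as the reference, in electronic energy in the gas phase, the change from B3LYP-D3(BJ)/def2-SVP to M06-2X/6-31G(d)//B3LYP-D3(BJ)/def2-SVP raises the barrier, counted from the reactant at its lowest located minimum, by 7.3 kcal/mol. Against that same reference, in electronic energy in the gas phase, the change from B3LYP-D3(BJ)/def2-SVP to ωB97X-D/def2-SVP//B3LYP-D3(BJ)/def2-SVP raises the barrier, counted from the reactant at its lowest located minimum, by 6.4 kcal/mol.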